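The forecaster thought at once of a hydrogen shift tied to a bond cleavage. I keep that in mind and read the structures for myself.

The reactant is `CC[C:7](=[O:9])[O:8][CH2:3][NH2:4]`. It has an ester group, and a methylene carbon C3 hangs on the ester oxygen O8. C3 also carries the amino nitrogen N4. One hydrogen on N4 is H4. The products are `[CH2:3]=[NH:4]` and `CC[C:7](=[O:8])[OH:9]`. What has to happen? N4-H4 breaks. O9-H4 forms. C3-O8 breaks. The reacting atoms are H4, N4, C3, O8, C7 and O9. I count them round: a ring of six atoms at the transition state. I commit to that picture and go on.

Now the forecaster's reasoning. The forecaster argued that the amino nitrogen would push electron density toward C3 as the bond to O8 stretches. It reasoned that this should ease the cleavage of the carbon-oxygen bond. The forecaster thought that the negative charge on the leaving fragment would be spread over both oxygens. It expected the ethyl group to stay a spectator. The forecaster judged that the hydrogen in flight and the six-membered ring would still cost energy, so that the barrier should stay clearly below that of an ordinary ester pyrolysis. For the geometry, the forecaster reasoned that charge separation should develop while the proton is still in transit, so that C3-O8 would be stretched past its midpoint. It pictured H4 roughly midway between N4 and O9, with the new bond to oxygen expected at an intermediate length. The forecaster assumed that the two ends of the path would lie close in energy, and it concluded that the transition state would be central.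

That is the forecast. Now I go through the calculation, item by item.

I start with geometry. The hydrogen comes up for inspection. In the reactant minimum I find N4-H4 at 1.02 Å at the reactant end of the path. The optimised saddle point has N4-H4 at 1.20 Å at the transition state and O9-H4 at 1.31 Å. On the new bond to oxygen: the forecast of 1.30 Å for O9-H4 was 0.01 Å too short, which counts as a hit.

Next the bond between the methylene carbon and the ester oxygen. It starts with C3-O8 at 1.47 Å at the reactant end of the path. The saddle point shows C3-O8 at 2.16 Å at the transition state. The forecast of 1.98 Å for C3-O8 was 0.18 Å too short.

How far has each bond come? I need a convention here: the charges are IAO charges and the bond orders are of Wiberg's kind, in the IAO basis, at B3LYP-D3(BJ)/def2-SVP. For the hydrogen's old partner, N4-H4 has covered 50% of the way to its product bond order at the transition state. For its new partner, O9-H4 has covered 49% of the way to its product bond order. For the cleaving bond, C3-O8 has covered 73% of the way to its product bond order. I note the comparison as computed: C3-O8 is further along than N4-H4 at the transition state. Over all three, the three forming and breaking bonds have made 57% of their change in bond order on average at the transition state. As for the place of the saddle point along the path, the blind forecast that the transition state would be central holds: the transition state is central.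

The energy is what remains. A word on conventions: barriers are counted from the minimum at the reactant end of the path; unless something else is named they are given in electronic energy, in the gas phase, at ωB97M-V/def2-TZVP//B3LYP-D3(BJ)/def2-SVP. The calculation finds a 29.8 kcal/mol barrier in electronic energy above the minimum at the reactant end of the path at ωB97M-V/def2-TZVP//B3LYP-D3(BJ)/def2-SVP in the gas phase. The blind forecast of 33.0 kcal/mol for the barrier in electronic energy above the minimum at the reactant end of the path at ωB97M-V/def2-TZVP//B3LYP-D3(BJ)/def2-SVP in the gas phase was 3.2 kcal/mol too high.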